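The bonds to be made and broken are read off the atom labels of `C[C:7](=O)[O:9][C:3](=O)[O:2]O>>C[C:7](=O)[O:2]O.O=[C:3]=[O:9]`. The class of this step gathers steps that start from one molecule, drawn from two public data sets and recomputed at one level, in each of which, as here, a carbon-oxygen bond forms, two carbon-oxygen bonds break and a carbon-oxygen single bond becomes a double bond. In the steps of one class the same bonds change and the same ones share an atom; the members have at most 10 non-hydrogen atoms. The reactant `C[C:7](=O)[O:9][C:3](=O)[O:2]O` is one open-chain molecule with an acetyl group at one end. C7 carries the methyl group and a carbonyl oxygen, and it is singly bonded to O9. O9 bridges C7 and C3. C3 carries a carbonyl oxygen of its own and a single bond to O2, and O2 is joined to an unlabelled oxygen that bears the hydrogen. C7 and O2 stand at the two ends of the chain of C7, O9, C3 and O2, with no bond between them as drawn. The new bond C7-O2 forms between these two ends. In the same step C7-O9 breaks, C3-O2 breaks, and C3-O9 rises to a double bond. At the saddle point, C7, O9, C3 and O2 form a ring of four atoms. Two molecules leave the step. In peroxyacetic acid `C[C:7](=O)[O:2]O`, C7 now bears O2 in place of O9. In carbon dioxide `O=[C:3]=[O:9]`, C3 now bears two double bonds to oxygen, one of them to O9. The two barriers are taken from the minimum at the reactant end of the path; one level serves throughout, B3LYP-D3(BJ)/def2-SVP in the gas phase, for geometries and harmonic frequencies too; in this class one molecule passes through the saddle point. The energy that vibrations keep at absolute zero, the zero-point energy, differs between starting point and saddle point: that difference is added to the electronic barrier. For this step the calculation gives 32.3 kcal/mol in electronic energy and 31.1 kcal/mol with zero-point energy: its correction is -1.2 kcal/mol. In the 110 steps counted for this class the median correction is -2.7 kcal/mol, four in five from -3.4 kcal/mol to -1.6 kcal/mol; this step's correction lies over that range. The rule to carry over: electronic barrier less 2.7 kcal/mol gives the barrier with zero-point energy, within 1.1 kcal/mol for at least four in five counted steps. For this step the median correction gives 29.6 kcal/mol, the computed barrier 31.1 kcal/mol: a gap of 1.5 kcal/mol, outside the margin.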